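`Nc1no[cH:6]c1[NH2:8]`

The bond N8-H6 has to be made and the bond C6-H6 has to be broken in `Nc1no[cH:6]c1[NH2:8]>>Nc1no[c-:6]c1[NH3+:8]`. Sorted by what happens to the bonds, this step stands with steps that start from one molecule, from two public data sets, recomputed alike, in which likewise a hydrogen-nitrogen bond forms and a carbon-hydrogen bond breaks. The sorting looks at the changing bonds and at which of them share an atom, at nothing beyond in the molecule; the members hold up to 9 non-hydrogen atoms. The reactant, `[NH2:8]c1[cH:6]onc1N`, is a neutral molecule built on an isoxazole, a five-membered ring of three carbons, one nitrogen and one oxygen, in which the nitrogen and the oxygen are neighbours. Two amino groups stand on adjacent ring carbons: one on the carbon next to the ring nitrogen, the other, with N8 as its nitrogen, on the carbon that lies between the other two ring carbons. C6 is the remaining ring carbon, bonded to the ring oxygen, to the carbon that bears N8, and to H6, the one hydrogen attached directly to the ring. N8 carries two hydrogens and is separated from C6 by one ring carbon. In the product, `Nc1no[c-:6]c1[NH3+:8]`, the new N8-H6 bond gives N8 three hydrogens and a formal positive charge, while C6 bears no hydrogen and a formal negative charge. The two opposite formal charges stand on atoms separated by one ring carbon, and the net charge of the molecule is zero. On geometries from B3LYP-D3(BJ)/def2-SVP throughout: electronic energies in the gas phase, with barriers from the minimum at the reactant end of the path. From B3LYP-D3(BJ)/def2-SVP to ωB97M-V/def2-TZVP this step's barrier goes from 76.7 kcal/mol to 77.1 kcal/mol: by +0.4 kcal/mol. Of its class 223 steps are computed alike: for them that move has a median of -0.8 kcal/mol, and eight of ten lie between -2.2 kcal/mol and +1.9 kcal/mol: this step lies inside that span. The class's median move, -0.8 kcal/mol, is smaller than the allowance, so it is the allowance that counts; for a next step computed alike expect the barrier at ωB97M-V/def2-TZVP within 2.7 kcal/mol of its barrier at B3LYP-D3(BJ)/def2-SVP plus the class's median: of the steps counted, eight of ten or more bear that out. With nothing added this step's barriers at B3LYP-D3(BJ)/def2-SVP and at ωB97M-V/def2-TZVP lie 0.4 kcal/mol apart; the class's median added gives a sum of 75.9 kcal/mol, 1.2 kcal/mol away: within the allowance; for this one step adding the median widens the miss. This step belongs to the 223 steps counted.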